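`C[SiH:8](C)[C:4](c1cc(F)cc(F)c1)=[O:9]`

What sits on the reacting atoms? Si8 carries two methyl groups and one hydrogen. C4, the carbonyl carbon, is bonded to Si8 and to a phenyl ring with a fluorine on both meta positions, and O9 is the carbonyl oxygen, double-bonded to C4. The step as drawn is `C[SiH:8](C)[C:4](c1cc(F)cc(F)c1)=[O:9]>>C[SiH:8](C)[O:9][C:4]c1cc(F)cc(F)c1`.

The step drawn here, read from left to right, is a 1,2-shift of silicon from carbon to oxygen in an acylsilane.

What is the molecule on the left? `C[SiH:8](C)[C:4](=[O:9])c1cc(F)cc(F)c1` is the acylsilane itself, a dimethylsilyl group bonded directly to the carbonyl carbon C4, with the fluorinated ring as the other substituent of that carbon.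

What is the molecule on the right? `C[SiH:8](C)[O:9][C:4]c1cc(F)cc(F)c1` is a siloxycarbene. C4 has two neighbours here, O9 and the ipso carbon of the ring, and it bears no hydrogen. O9 has two single bonds, one to C4 and one to Si8, and it links the silyl group to the divalent carbon. The chain of heavy atoms reads ring carbon, C4, O9, Si8.

Which bonds differ between the two sides? Si8-O9 is the new bond. Si8-C4 breaks, as silicon passes from C4 to O9. C4-O9 drops to a single bond.

One set of geometries, optimised at B3LYP-D3(BJ)/def2-SVP, serves both levels; reaction energies are differences between the reactant and the product, each at its lowest located minimum; electronic energies in the gas phase are used throughout.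

From B3LYP-D3(BJ)/def2-SVP to ωB97M-V/def2-TZVP this step's reaction energy goes from 30.6 kcal/mol to 24.1 kcal/mol: the reaction energy shifts by -6.5 kcal/mol.

Among the 105 steps counted for this class, the same change of level shifts the reaction energy by -6.6 kcal/mol in the median, by -6.9 kcal/mol to -6.3 kcal/mol in eight of ten; this step, one of those counted, lies inside that span.

As to a further step of the class, take 6.6 kcal/mol off the value at B3LYP-D3(BJ)/def2-SVP, and the result estimates that step's reaction energy at ωB97M-V/def2-TZVP, with a margin of 0.3 kcal/mol, that span's farthest reach from its median; what the margin covers is the shift's spread among the counted steps, not the error of either level.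

On this step: 30.6 kcal/mol less 6.6 kcal/mol gives 24.0 kcal/mol; the calculation at ωB97M-V/def2-TZVP has 24.1 kcal/mol; the difference, 0.1 kcal/mol, is inside the margin.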